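Which bonds have to be made and which broken to get from one side to the other of `O=[C:2]=[CH:8]Cl.C[C:5]1=[CH:7]C1>>C[C@:5]12C[C@H:7]1[C@H:8](Cl)[C:2]2=O`?

The step drawn here, read from left to right, is a [2+2] cycloaddition of a ketene with an alkene to a cyclobutanone.

Two bonds have to be made, C8-C7 and C2-C5, and no bond has to be broken outright. C8-C2 drops to a single bond, and C5-C7 drops to a single bond as well. Let us take the molecules in turn. On the left stand two of them. The ketene `O=[C:2]=[CH:8]Cl` has its carbonyl carbon at C2, and C8 carries one chlorine and one hydrogen. The partner `C[C:5]1=[CH:7]C1` is a three-membered carbon ring with its double bond between C5 and C7; a methyl group sits on C5 and one hydrogen on C7. On the right stands one molecule, `C[C@:5]12C[C@H:7]1[C@H:8](Cl)[C:2]2=O`. Each partner gives two adjacent atoms to a new four-membered ring: C2 and C8 from the ketene, C5 and C7 from the three-membered ring. That new ring runs C2, C5, C7, C8 and shares C5-C7 with the three-membered ring. The product is drawn with a defined configuration at C5, C7 and C8.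

A reaction energy here is the product side's energy less the reactant side's, taken between the separate, relaxed molecules of the two sides; throughout this class two molecules become one; energies, geometries and harmonic frequencies alike come from B3LYP-D3(BJ)/def2-SVP, gas phase; each species counts as an ideal gas at 1 atm, 298.15 K. A correction of +17.9 kcal/mol leads from this step's reaction energy of -58.4 kcal/mol in electronic energy to -40.5 kcal/mol in free energy. By itself the entropy term is +14.5 kcal/mol: of two molecules' translation and rotation only one molecule's is left in the product; the remaining +3.4 kcal/mol of the correction comes from zero-point energy and thermal enthalpy. Taking every class together, over 22,021 computed steps in which two molecules become one, none larger than 28 non-hydrogen atoms, the corrections have their median at +18.1 kcal/mol; +16.1 kcal/mol to +19.7 kcal/mol holds four in five; for a step whose class is not counted, that gives: electronic reaction energy plus 18.1 kcal/mol, margin 2.0 kcal/mol. That count is mostly of cycloadditions, though, and a whole class of any kind can lie outside its margin, often at about 15 kcal/mol. Among 85 counted steps of this class the median correction is +17.1 kcal/mol; +16.0 kcal/mol to +18.3 kcal/mol holds four in five; this step lies inside that range. For a further step of the class: add 17.1 kcal/mol to its electronic reaction energy to obtain the one in free energy; margin 1.2 kcal/mol, that range's farthest reach from its median; it is the correction's spread that the margin measures: how accurate the reaction energy is at this level is another matter. Worked on this step, the rule by the count of molecules gives -40.3 kcal/mol; computed: -40.5 kcal/mol; 0.2 kcal/mol apart, inside the count's margin of 2.0 kcal/mol. By the class's median, -58.4 kcal/mol plus 17.1 kcal/mol, the estimate for this step is -41.3 kcal/mol: a gap of 0.8 kcal/mol to the computed -40.5 kcal/mol, inside the class's margin of 1.2 kcal/mol; on this step the rule by the count of molecules is the closer of the two.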